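`CC[C:9](=[CH2:2])[N-:7][N+:6]#[C:3]c1ccccc1`

Phenyl sits on C3, ethyl sits on C9, and C2 is a methylene end carrying two hydrogens, all as drawn in `CC[C:9](=[CH2:2])[N-:7][N+:6]#[C:3]c1ccccc1>>CC[C:9]1=[N:7][N:6]=[C:3](c2ccccc2)[CH2:2]1`. The reactant is an open chain, neutral overall, with its formal charges on neighbouring nitrogens: N7 carries the minus and N6 the plus. Reading along it, C2 is double-bonded to C9, C9 is singly bonded to N7, N7 is singly bonded to N6, and N6 is triple-bonded to C3. Note for later: C2 and C3 are the two ends of this chain, and they are the atoms that get joined. The new bond C3-C2 forms and closes the chain on itself. In the same step C9-C2 drops to a single bond, N7-C9 rises to a double bond, and C3-N6 drops to a double bond. The product is a ring of five atoms with two adjacent nitrogens, and neither nitrogen carries a formal charge now. C2 is the ring's saturated carbon, bonded to both C3 and C9, with its two hydrogens still on it.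

The numbers of 34 reactions of our own computing, each, as drawn, a 1,5-electrocyclisation of an N-vinyl nitrile imine, stand together on a card (a summary in numbers, counted over reactions of one class) of this reaction's class; without exception they start from an N-vinyl nitrile imine with phenyl on the nitrile carbon and a group on the vinyl carbon that bears nitrogen. A barrier counts from the minimum at the reactant end of the path; all energies are electronic, at ωB97M-V/def2-TZVP//B3LYP-D3(BJ)/def2-SVP in the gas phase. The card's barriers: median 13.3 kcal/mol; eight in ten from 11.8 kcal/mol to 14.4 kcal/mol. How far the median of the others carries as an estimate, the members show: left out in turn and given it, they are missed by 0.8 kcal/mol on the mean; for 91% of them it lies within two kcal/mol. Left out in its turn, this reaction is given 13.3 kcal/mol. For this reaction the calculation gives a barrier of 13.5 kcal/mol. The range of eight in ten of the card's barriers has this one inside it. 0.2 kcal/mol too low: so the estimate came out, a miss smaller than the card's mean error of 0.8 kcal/mol. At the saddle point, for C3-C2 eight of ten of the card's reactions have 2.39 Å to 2.45 Å, the card estimates 2.42 Å, and the calculation gives 2.40 Å.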